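Which bonds have to break and which have to be made in `O=[C:6]1[CH2:4][C@@H:8](C2CC2)[CH2:2]1>>O=[C:6]=[CH2:4].C1CC1[CH:8]=[CH2:2]`, and how far does the barrier of this step move between two kinds of calculation?

As drawn, from left to right, this step is a [2+2] cycloreversion of a cyclobutanone to a ketene and an alkene.

Two bonds have to break, C4-C8 and C2-C6, and no bond has to be made between atoms that start unconnected. The reactant is a four-membered ring of C6, C4, C8 and C2. C6 is the carbonyl carbon, and its ring neighbours, C4 and C2, are methylene carbons. C8 is bonded to both of those methylene carbons and bears one hydrogen and a cyclopropyl group. With the four-membered ring opened, C4-C6 rises to a double bond in the ketene, where C6 also carries the oxygen. C8-C2 rises to a double bond in the alkene, which has the cyclopropyl group on C8 and a methylene end at C2.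

Electronic energies in the gas phase, barriers from the reactant at its lowest located minimum; both levels on geometries from B3LYP-D3(BJ)/def2-SVP. 45.1 kcal/mol at B3LYP/def2-SVP, 44.3 kcal/mol at B3LYP-D3(BJ)/def2-SVP: this step's barrier moves by -0.8 kcal/mol between the two. Among the 44 steps of its class computed alike the median move is -0.8 kcal/mol; between -1.3 kcal/mol and -0.3 kcal/mol lie eight of ten: this step lies inside that span. The barrier at B3LYP-D3(BJ)/def2-SVP of a next step computed alike is estimated by its barrier at B3LYP/def2-SVP with the class's median added, give or take 0.5 kcal/mol: of the steps counted, eight of ten or more bear that out. Taken as it is, this step's barrier at B3LYP/def2-SVP misses the one at B3LYP-D3(BJ)/def2-SVP by 0.8 kcal/mol; the class's median added gives a sum of 44.3 kcal/mol, 0.0 kcal/mol away: within the allowance. This step belongs to the 44 steps counted.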